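In `C/[N:2]=[N+:8](\C)[N-:5]c1ccccc1.FC(F)(F)[C:3]#[CH:7]>>C[N:2]1[N:8](C)[N:5](c2ccccc2)[C:3](C(F)(F)F)=[CH:7]1` two bonds have to be made, N2-C7 and N5-C3, and none has to be broken outright: N2-N8 drops to a single bond, and C7-C3 passes from a triple to a double bond. The step drawn here, read from left to right, is a 1,3-dipolar cycloaddition of an azimine to an alkyne. The azimine `C/[N:2]=[N+:8](\C)[N-:5]c1ccccc1` is an open chain of three nitrogen atoms. Its terminal atom N2 carries a methyl group and is drawn with a double bond to the central atom N8. N8 carries the second methyl group and the formal positive charge. The other terminal atom, N5, carries a phenyl group and the formal negative charge, and a bond drawn single joins it to N8. The bond N8-N5 is drawn single in the product as well. The alkyne `[CH:7]#[C:3]C(F)(F)F` is terminal: C7 carries a hydrogen atom, and C3 carries the trifluoromethyl group. The labels pair the ends of the two molecules. The methyl-bearing nitrogen N2 is joined to the hydrogen-bearing carbon C7, and the phenyl-bearing nitrogen N5 is joined to C3, the carbon with the trifluoromethyl group. The product `C[N:2]1[CH:7]=[C:3](C(F)(F)F)[N:5](c2ccccc2)[N:8]1C` is a five-membered ring closed by the new bonds N2-C7 and N5-C3, and it is drawn with no formal charges. Its one double bond is C7-C3, with the hydrogen atom on C7 and the trifluoromethyl group on C3. Each of the three ring nitrogen atoms now has three single bonds: N2 to its methyl group, N8 and C7; N8 to its methyl group, N2 and N5; N5 to its phenyl group, N8 and C3. On geometries from B3LYP-D3(BJ)/def2-SVP throughout: electronic energies in the gas phase, with barriers from the separated molecules. Between B3LYP-D3(BJ)/def2-SVP and B3LYP-D3(BJ)/def2-TZVP this step's barrier moves by +5.2 kcal/mol: from 3.5 kcal/mol to 8.7 kcal/mol. Its class, 255 steps computed alike, has a median of +5.2 kcal/mol for that change, with eight of ten from +3.7 kcal/mol to +6.3 kcal/mol: this step lies inside that span. In eight of ten or more of these steps the class's median, added to the barrier at B3LYP-D3(BJ)/def2-SVP, gave the barrier at B3LYP-D3(BJ)/def2-TZVP to within 1.5 kcal/mol: on a next step of the class computed alike allow for that much. For this step the sum is 8.7 kcal/mol and the barrier at B3LYP-D3(BJ)/def2-TZVP 8.7 kcal/mol: 0.0 kcal/mol apart, within the allowance.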